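Bonds to make and break in `CO/[C:5](=[N:3]\C)[N-:7][N+:1]#[C:2]c1ccoc1>>CO[c:5]1[n:3](C)[c:2](-c2ccoc2)[n:1][n:7]1`: C2-N3 has to form, and nothing has to break outright. As drawn, from left to right, this step is a ring closure of an N-imidoyl nitrile imine to a 4H-1,2,4-triazole.

Reading the left side atom by atom. C2 is the carbon of the drawn triple bond to N1, and it carries the furan ring. N1 has the formal plus charge, and its neighbour N7 has the formal minus charge. N7 is joined to C5. C5 carries the methoxy group and a drawn double bond to N3, and N3 carries the methyl group. So the open chain N3, C5, N7, N1, C2 closes by joining its two ends. The product has a five-membered ring holding three nitrogens and two carbons.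

Things to track, then. How far apart are the two ends of the chain at the transition state? How much of the new bond exists there? What has happened by then to the three bonds along the chain, C2-N1, C5-N3 and N7-C5? Does either end of the chain give up electrons to the other? And what does the closure cost?

By bond order is meant the Wiberg bond order in the IAO basis, by charge the IAO charge, at B3LYP-D3(BJ)/def2-SVP.

Start with the distance. The optimised transition state has C2-N3 at 2.48 Å at the transition state, against C2-N3 at 1.39 Å at the product end of the path.

How much of a bond is there across that gap? The calculation finds a bond order of 0.17 for C2-N3 at the transition state, and C2-N3 has made 11% of its change in bond order.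

Now the bonds along the chain. Here the structure has a bond order of 2.15 for C2-N1, a bond order of 1.66 for C5-N3 and a bond order of 1.12 for N7-C5.

Next, the charges at the two ends, each atom compared with itself. C2 carries 0.05 e on C2 at the reactant end of the path and 0.10 e on C2 at the transition state. For N3 the pair is -0.40 e on N3 at the reactant end of the path and -0.38 e on N3 at the transition state.

Where does all of this place the transition state between the open chain and the ring? The saddle point is early.

Energies last, so the convention goes here. The setting, unless another is named: electronic energy, ωB97M-V/def2-TZVP//B3LYP-D3(BJ)/def2-SVP, the gas phase, with a barrier measured from the minimum at the reactant end of the path.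

How high is the climb to close the ring? The calculation puts it at a barrier of 3.9 kcal/mol at ωB97M-V/def2-TZVP//B3LYP-D3(BJ)/def2-SVP in the gas phase, in electronic energy, above the minimum at the reactant end of the path.

And where does the step end? It comes out with a -60.1 kcal/mol reaction energy at ωB97M-V/def2-TZVP//B3LYP-D3(BJ)/def2-SVP in the gas phase, in electronic energy, between the minima at the two ends of the path.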